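`Br[C:6]([CH:4]=[CH2:1])=[CH2:9].C[N:2]=[O:7]`

A bromine atom sits on C6, one of the two inner carbons of the four-carbon chain in `[CH2:1]=[CH:4][C:6](=[CH2:9])Br`. The neighbouring inner carbon, C4, carries one hydrogen, and the two ends of the chain, C1 and C9, are unsubstituted methylene ends. C1 is bonded to C4 and C9 is bonded to C6, which places the bromine-bearing carbon directly beside the C9 end and separates it from the C1 end by C4. With its labels the molecule reads `Br[C:6]([CH:4]=[CH2:1])=[CH2:9]`: a butadiene with one bromine on an inner carbon. Its partner is nitrosomethane, `CN=O`, labelled `C[N:2]=[O:7]`. A methyl group sits on N2, the nitrogen is double-bonded to O7, and O7 is a terminal oxygen with no further substituent. The whole change is drawn as `Br[C:6]([CH:4]=[CH2:1])=[CH2:9].C[N:2]=[O:7]>>C[N:2]1[CH2:1][CH:4]=[C:6](Br)[CH2:9][O:7]1`. In this one step, the new bond C1-N2 forms at one end of the chain and the new bond C9-O7 forms at the other. C4-C6 rises to a double bond, C1-C4 and C6-C9 each drop to a single bond, and N2-O7 drops to a single bond. The product is `C[N:2]1[CH2:1][CH:4]=[C:6](Br)[CH2:9][O:7]1`, a six-membered ring that runs N2, C1, C4, C6, C9, O7 and closes through the nitrogen-oxygen bond. Its ring holds one carbon-carbon double bond, between C4 and C6. The methyl group stays on the ring nitrogen N2. The bromine stays on C6, now a ring carbon of that double bond, and C4 keeps its hydrogen. C1 and C9 have become ring methylene groups, C1 bonded to N2 and C9 bonded to O7. In the ring, C9 alone stands between C6 and O7, while C4 and C1 stand between C6 and N2.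

For this reaction's class there is a card, counted over 54 reactions that we computed ourselves; as drawn, each is a hetero-Diels-Alder reaction of a diene with a heterodienophile, and each has a path that joins its two ends; all of them are computed here along the path that takes the exo approach, form pairings other than those of a cyclopentadiene, a furan, butadiene or a 1-substituted open-chain diene with an aliphatic aldehyde, and have 7 to 10 non-hydrogen atoms in all. The level is ωB97M-V/def2-TZVP//B3LYP-D3(BJ)/def2-SVP in the gas phase, the energies are electronic, and a barrier counts from the separated molecules. The card's median barrier is 22.3 kcal/mol, and eight of ten of its barriers lie between 19.9 kcal/mol and 29.4 kcal/mol. How far such an estimate carries, the members show: left out in turn and given the median of the others, they are missed by 2.8 kcal/mol on the mean; for 52% of them the estimate lies within two kcal/mol. Made without this reaction, the estimate is 22.3 kcal/mol. Its calculated barrier is 22.1 kcal/mol. Among the card's barriers this one lies inside the span that holds eight of ten. The estimate is 0.2 kcal/mol too high; this miss is smaller than the card's mean error, 2.8 kcal/mol. At the saddle point, C1-N2 measures 1.74 Å to 2.08 Å in eight of ten of the card's reactions, 1.95 Å by the card's estimate and 1.94 Å in the calculation; C9-O7 measures 2.00 Å to 2.30 Å in eight of ten of the card's reactions, 2.19 Å by the card's estimate and 2.29 Å in the calculation. By how far its bonds have changed, this is an early transition state.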